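Which groups sit on or next to the reacting atoms of `CC[C@]1(C=O)C[C@H:7]2[CH:3]=[CH:1][C@@H:9]1[C:6](=O)[O:5]2>>O=[C:6]=[O:5].CC[C@]1(C=O)C[CH:7]=[CH:3][CH:1]=[CH:9]1`? C9 carries the lactone carbonyl carbon C6 and is bonded to a quaternary ring carbon that bears an ethyl group and a formyl group. C7 carries the ring oxygen O5 and a methylene group, and that methylene group leads to the same quaternary carbon. C3 and C1 share the double bond between the two bridgeheads.

The step drawn here, read from left to right, is a retro-Diels-Alder loss of carbon dioxide from the bicyclic adduct of a 2-pyrone and an alkene.

Which bonds change? C9-C6 breaks and C7-O5 breaks. C3-C7 rises to a double bond, C9-C1 rises to a double bond, and C1-C3 drops to a single bond. O5-C6 rises to a double bond in the departing molecule. The product ring has six carbon atoms, and its quaternary carbon keeps the ethyl and formyl groups.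

What should this cost? The forecaster reasoned that two sigma bonds would have to stretch at once. It expected the bicyclic lactone to open at a lower cost than an all-carbon bicyclic system. It reasoned that the exceptional stability of the leaving molecule would bring the saddle point fairly early. It judged that the quaternary carbon with its aldehyde group would perturb the barrier only mildly. The forecaster expected the whole step to run downhill. It reasoned that the opened bicyclic framework, the conjugation in the new diene and the stable leaving molecule should all favour the products.

How high is the saddle point in the calculation? For what comes next, unless the sentence names something else, read every energy as electronic energy at ωB97M-V/def2-TZVP on geometries from B3LYP-D3(BJ)/def2-SVP in the gas phase and every barrier as measured from the reactant at its lowest located minimum. The barrier in electronic energy above the reactant at its lowest located minimum in the gas phase, always with the saddle point and the minima on both sides as optimised at B3LYP-D3(BJ)/def2-SVP, comes to 30.4 kcal/mol at B3LYP-D3(BJ)/def2-SVP, 30.3 kcal/mol at B3LYP/6-31G(d), 37.1 kcal/mol at M06-2X/6-311+G(d,p), 39.6 kcal/mol at M06-2X/6-31G(d) and 37.3 kcal/mol at ωB97M-V/def2-TZVP. The blind forecast of 33.0 kcal/mol for the barrier in electronic energy above the reactant at its lowest located minimum at ωB97M-V/def2-TZVP//B3LYP-D3(BJ)/def2-SVP in the gas phase proved 4.3 kcal/mol too low.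

Each other level can also be set against the one that supplied the geometries. Take the first pair: in electronic energy in the gas phase, the change from B3LYP-D3(BJ)/def2-SVP to B3LYP/6-31G(d)//B3LYP-D3(BJ)/def2-SVP moves the barrier, counted from the reactant at its lowest located minimum, by 0.1 kcal/mol: the two values count as about the same. In the second pair, in electronic energy in the gas phase, the change from B3LYP-D3(BJ)/def2-SVP to M06-2X/6-311+G(d,p)//B3LYP-D3(BJ)/def2-SVP raises the barrier, counted from the reactant at its lowest located minimum, by 6.7 kcal/mol. In the third pair, in electronic energy in the gas phase, the change from B3LYP-D3(BJ)/def2-SVP to M06-2X/6-31G(d)//B3LYP-D3(BJ)/def2-SVP raises the barrier, counted from the reactant at its lowest located minimum, by 9.2 kcal/mol.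

Where does the step lead? The path ends with a reaction energy of -4.3 kcal/mol at ωB97M-V/def2-TZVP//B3LYP-D3(BJ)/def2-SVP in the gas phase, in electronic energy, between the minima at the two ends of the path. The calculation also holds a reaction energy of -7.4 kcal/mol at B3LYP-D3(BJ)/def2-SVP in the gas phase, in electronic energy, between the minima at the two ends of the path. The separated molecules give a reaction energy of -1.4 kcal/mol at ωB97M-V/def2-TZVP//B3LYP-D3(BJ)/def2-SVP in the gas phase, in electronic energy, between the separate, relaxed molecules of the two sides. The blind forecast of -14.0 kcal/mol for the reaction energy in electronic energy between the separate, relaxed molecules of the two sides at ωB97M-V/def2-TZVP//B3LYP-D3(BJ)/def2-SVP in the gas phase proved 12.6 kcal/mol too low.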